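The bonds to be made and broken are read from the reaction as drawn: `C[Si](C)(C)C/[N:7]=[CH:3]/[CH:9]=[N+:1]=[N-:5]>>C[Si](C)(C)C[n:7]1[cH:3][cH:9][n:1][n:5]1`. As drawn, from left to right, this step is a ring closure of an alpha-diazoimine to a 1,2,3-triazole. The one new bond on the product side is N7-N5, between the imine nitrogen and the terminal nitrogen of the diazo group. No link between two atoms is drawn as broken, and the remaining changes are changes of drawn order. N7-C3 drops to a single bond. C3-C9 rises to a double bond. The carbon-nitrogen double bond of the diazo group becomes a single bond. The reactant is one open-chain molecule, with the imine at one end of the reacting chain and the diazo group at the other, the imine carbon joined directly to the diazo carbon. The product is also one molecule, a triazole: a five-membered ring of N7, C3, C9, N1 and N5, with three nitrogen atoms in a row. The reactant carries formal charges, plus on N1 and minus on N5, and the product is drawn with none. At the reacting atoms, N7 bears the trimethylsilylmethyl group, attached through its methylene carbon, which places the silicon one atom away from N7. N5 bears no substituent, and C3 and C9 carry one hydrogen each. Everything here is at B3LYP-D3(BJ)/def2-SVP in the gas phase, the geometries and harmonic frequencies too; the class is one in which one molecule becomes another; for both reaction energies the reactant side's energy is taken off the product side's: a difference between the reactant and the product, each at its lowest located minimum; free energies are for ideal gases at 298.15 K, each species at 1 atm. In electronic energy the reaction energy is -23.4 kcal/mol, in free energy -20.0 kcal/mol: this step's correction comes to +3.4 kcal/mol. +1.7 kcal/mol is the entropy term by itself: with the count of molecules unchanged, translation carries over and rotation nearly so; beside the entropy term stands +1.7 kcal/mol of zero-point energy and thermal enthalpy. Whatever the class, over 14,077 computed steps in which one molecule becomes another, the largest with 26 non-hydrogen atoms, around a median of 0.0 kcal/mol, four in five of the corrections lie from -1.7 kcal/mol to +2.8 kcal/mol; for a step whose class is not counted, that gives: the electronic reaction energy as it stands, margin 2.8 kcal/mol. Counting this class alone, 92 steps give a median correction of +3.1 kcal/mol, four in five between +2.3 kcal/mol and +3.7 kcal/mol; this step's own correction lies inside that range. On a further step of the class the estimate of the reaction energy in free energy is its electronic reaction energy plus 3.1 kcal/mol, give or take 0.8 kcal/mol (how far that range reaches from its median); the two margins come from how far the corrections scatter; the error of the level itself is in neither. Worked on this step, the rule by the count of molecules keeps -23.4 kcal/mol; computed: -20.0 kcal/mol; 3.4 kcal/mol apart, outside the count's margin of 2.8 kcal/mol. With the class's median instead, -23.4 kcal/mol plus 3.1 kcal/mol makes -20.3 kcal/mol, 0.3 kcal/mol away from the computed -20.0 kcal/mol, inside the class's margin of 0.8 kcal/mol; here the class's rule comes nearer.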